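Which bonds are made and which are broken is read from the labelled reaction, `Brc1ccc([CH2:6][OH:9])cc1.[CH2:1]=[O:2]>>Brc1ccc([CH:6]=[O:9])cc1.[OH:2][CH3:1]`. As drawn, from left to right, this step is an uncatalysed transfer of two hydrogens from an alcohol to a carbonyl group. H6-C1 and H9-O2 are the two bonds to form; H6-C6 and O9-H9 are the two to break. The alcohol, `Brc1ccc([CH2:6][OH:9])cc1`, is para-bromobenzyl alcohol: a benzene ring with a bromine atom on one carbon and, on the ring carbon opposite, the carbinol carbon C6. C6 holds four single bonds: to the ring, to O9, to H6 and to a further hydrogen that stays on C6 through the step. O9 is a hydroxyl oxygen, and H9 is its hydrogen. The carbonyl partner, `[CH2:1]=[O:2]`, is formaldehyde: C1 bears two hydrogens and a double bond to O2, and O2 bears nothing else. H6 passes from carbon to carbon, from C6 to C1, and H9 passes from oxygen to oxygen, from O9 to O2. C6-O9 rises to a double bond, and C1-O2 drops to a single bond. The bromine, the ring and the ring's bond to C6 stand unchanged on both sides, and neither side carries a formal charge. The products are para-bromobenzaldehyde, `[O:9]=[CH:6]c1ccc(Br)cc1`, in which C6 bears the ring, one hydrogen and a double bond to O9, and methanol, `[CH3:1][OH:2]`, in which C1 bears three hydrogens and O2 bears the former H9. The geometries come from B3LYP-D3(BJ)/def2-SVP; the barriers, electronic energies in the gas phase, count from the separated molecules. At B3LYP/def2-SVP this step's barrier is 18.6 kcal/mol, at B3LYP-D3(BJ)/def2-SVP 15.1 kcal/mol: a move by -3.5 kcal/mol. That move has a median of -4.9 kcal/mol in its class (123 steps computed alike) and runs from -6.3 kcal/mol to -3.9 kcal/mol in eight of ten: this step lies over the upper end of that span. The barrier at B3LYP/def2-SVP with the class's median added came within 1.4 kcal/mol of the barrier at B3LYP-D3(BJ)/def2-SVP in eight of ten or more of these steps: allow for as much on a next step of the class. On this step itself 18.6 kcal/mol with the median added gives 13.7 kcal/mol, 1.4 kcal/mol from the 15.1 kcal/mol at B3LYP-D3(BJ)/def2-SVP: within that allowance; that allowance is the span's longer side: a step can lie beyond the nearer end of the span and within the allowance; with nothing added the two barriers lie 3.5 kcal/mol apart; this step is itself among the 123 steps counted. With the geometries unchanged, a better level, ωB97M-V/def2-TZVP, gives this step a barrier of 24.4 kcal/mol.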